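What can be trusted before any energy is known? Only the drawing. The diene `[CH2:5]=[CH:9][C:3](=[CH2:8])Br` carries bromine on C3, the inner carbon joined to the methylene end C8. Its other end, C5, is a methylene joined to C9. The partner in the fluoro member is `O=C1[CH:4]=[CH:7]C(=O)C(F)=C1`, and its reacting atoms are the ring carbons C7 and C4, each bearing one hydrogen and each joined to a carbonyl carbon. The step as drawn is `Br[C:3]([CH:9]=[CH2:5])=[CH2:8].O=C1C=C(F)C(=O)[CH:7]=[CH:4]1>>O=C1C=C(F)C(=O)[C@@H:7]2[CH2:5][CH:9]=[C:3](Br)[CH2:8][C@H:4]12`.

Which bonds have to change? Two bonds form: C5-C7 and C8-C4 close a ring of six atoms. C7-C4, C5-C9 and C3-C8 each drop to a single bond. C9-C3 rises to a double bond. All four members share this.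

What differs, and where? One substituent changes. It stands on the ring's other double bond, on the carbon joined to the carbonyl carbon that is bonded to C7. It is bonded to neither C7 nor C4. The partners are `CSC1=CC(=O)C=CC1=O` for the methylthio member, `O=C1C=CC(=O)C(Br)=C1` for the bromo member and `O=C1C=CC(=O)C(Cl)=C1` for the chloro member. Three members put a halogen on that carbon, and the methylthio member puts sulfur there.

What should that remote group do to the barrier? The forecaster reasoned that the barrier would depend on how strongly the group drains electron density from the quinone and lowers its empty orbital at C4 and C7. The forecaster thought that bromine would be the weakest pi donor of the three halogens and would leave the quinone most activated. Chlorine should donate a bit more. Fluorine should be the strongest lone-pair donor of the three, and that donation would raise the empty orbital at the reacting alkene. The methylthio group was thought to be a strong pi donor that would raise that orbital substantially. The forecaster concluded that the barriers would rise from bromo through chloro and fluoro to methylthio.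

Numbers need their terms first: unless something else is named, an energy here is an electronic energy at ωB97M-V/def2-TZVP on geometries from B3LYP-D3(BJ)/def2-SVP in the gas phase and a barrier is counted from the separated molecules. How high do the four barriers come out? The blind forecast that the barriers would rise in the order the bromo member, the chloro member, the fluoro member and the methylthio member stays open: the calculation does not settle it: in rising order of the barrier in electronic energy above the separated molecules at ωB97M-V/def2-TZVP//B3LYP-D3(BJ)/def2-SVP in the gas phase: the methylthio member, 12.6 kcal/mol, and the bromo member, 12.7 kcal/mol, and the chloro member, 12.9 kcal/mol, and the fluoro member, 13.2 kcal/mol, about the same. How wide is the whole gap? The calculation gives a range of 0.6 kcal/mol between the lowest and the highest value of the barrier in electronic energy above the separated molecules at ωB97M-V/def2-TZVP//B3LYP-D3(BJ)/def2-SVP in the gas phase in the series.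

What else changes from member to member along with the barrier? Start with the reaction energy. In rising order of the reaction energy in electronic energy between the separate, relaxed molecules of the two sides at ωB97M-V/def2-TZVP//B3LYP-D3(BJ)/def2-SVP in the gas phase: the fluoro member, -46.1 kcal/mol, and the bromo member, -46.0 kcal/mol, and the chloro member, -46.0 kcal/mol, and the methylthio member, -46.0 kcal/mol, about the same.

Next come the bonds and charges at the transition state, and those words need defining: by bond order is meant the Wiberg bond order in the IAO basis, by charge the IAO charge, at B3LYP-D3(BJ)/def2-SVP. Where on the path does that point lie? The transition state is early in all four members. How far have the two new bonds come there? C5-C7 has made 31% of its change in bond order at the transition state of the fluoro member, and C8-C4 has made 37% of its change in bond order. Then, C5-C7 has made 31% of its change in bond order at the transition state of the methylthio member, and C8-C4 has made 37% of its change in bond order. The bromo structure answers in its turn: C5-C7 has made 32% of its change in bond order at the transition state of the bromo member, and C8-C4 has made 36% of its change in bond order. C5-C7 has made 32% of its change in bond order at the transition state of the chloro member, and C8-C4 has made 36% of its change in bond order.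

What of the distance across the new bond C8-C4? The optimised structures have C8-C4 at 2.20 Å at the transition state of the fluoro member and C8-C4 at 2.21 Å at the transition state of the methylthio member. Beside these stand C8-C4 at 2.22 Å at the transition state of the bromo member and C8-C4 at 2.22 Å at the transition state of the chloro member.

Then there is the charge on C7. The calculation has C7 with a charge of -0.19 e at the transition state of the fluoro member and C7 with a charge of -0.18 e at the transition state of the methylthio member. Beside these stand C7 with a charge of -0.18 e at the transition state of the bromo member and C7 with a charge of -0.18 e at the transition state of the chloro member.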